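The reactant `O=[C:1]1[N:8]=[CH:4][C:2]1(O)O` is a ring of four atoms. C1 is a carbonyl carbon and is bonded to the nitrogen N8 on one side and to C2 on the other. N8 is doubly bonded to the methine carbon C4, and C4 is joined to C2, a saturated carbon that carries two hydroxyl groups. The product `O=[C:1]=[N:8][CH:4]=[C:2](O)O` is an open chain with the same atoms. Reading the two drawings against each other, C2-C1 breaks. C2-C4 rises to a double bond, C4-N8 drops to a single bond, and C1-N8 rises to a double bond, which leaves C1 doubly bonded both to its oxygen and to N8. The two hydroxyl groups end on the terminal carbon of the new carbon-carbon double bond.

A forecaster who saw only these structures reasoned that the hydroxyl groups would push electron density toward C2 as its bond to C1 lengthens. It reasoned that C2 could therefore carry some cationic character at the top of the path without great cost. The forecaster expected the opening of the small ring to release much energy, and it inferred that the transition state should look like the reactant. The breaking of the bond and the shift of the double bonds were pictured by the forecaster as a single motion, so that no intermediate or plateau should appear. For the height of the climb, the forecaster thought that the hydroxyl groups should ease an opening of this kind.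

Two conventions are needed for what comes next: energies are given in electronic energy at B3LYP-D3(BJ)/def2-SVP in the gas phase, unless something else is named, and a barrier is counted from the minimum at the reactant end of the path, and bond orders are Wiberg bond orders in the IAO basis and charges are IAO charges.

The path can be followed from the reactant end through the bond that opens the ring. At a point on the way up, 27% into the stretch of the path in which the bonds change, the electronic energy at B3LYP-D3(BJ)/def2-SVP in the gas phase stands at 9.7 kcal/mol above the minimum at the reactant end of the path; C2-C1 is 1.73 Å long (bond order 0.76). The next questions concern the top of the path: where is it, and what is its energy? The calculation places the saddle point, in which the reacting atoms form a ring of four atoms, at a 25.6 kcal/mol barrier in electronic energy above the minimum at the reactant end of the path at B3LYP-D3(BJ)/def2-SVP in the gas phase. On the same geometries, the second method yields a 30.5 kcal/mol barrier in electronic energy above the minimum at the reactant end of the path at ωB97M-V/def2-TZVP//B3LYP-D3(BJ)/def2-SVP in the gas phase. Concerning the height, the blind forecast of 24.0 kcal/mol for the barrier in electronic energy above the minimum at the reactant end of the path at B3LYP-D3(BJ)/def2-SVP in the gas phase was 1.6 kcal/mol too low, which counts as a hit. As to where the saddle point is found along the bond changes, the blind forecast that the transition state would be early does not hold: judged by how far the bond changes have come, the transition state is central.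

What remains is the descent toward the open chain, and the thing to look at there is again the distance between the two carbons that were once ring neighbours. Close to the end, 96% into the stretch of the path in which the bonds change, the electronic energy at B3LYP-D3(BJ)/def2-SVP in the gas phase stands at 12.2 kcal/mol above the minimum at the reactant end of the path; C2-C1 is 2.28 Å long (bond order 0.11). The blind forecast that the path would run in one stage holds: the path runs in one stage.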